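Start with the left side of this reaction: `CC/[C:9](=[CH:1]/[CH:5]=[N:4]/C)[O:7][SiH:2](C)C>>CC[C:9](/[CH:1]=[CH:5]\[N:4](C)[SiH:2](C)C)=[O:7]`. O7 carries the silicon Si2, which bears two methyl groups and a hydrogen. C9, next to O7, bears an ethyl group, and N4 at the far end of the chain bears a methyl group. What changes on the right? Si2 now stands on N4. The step drawn here, read from left to right, is a 1,5-shift of a silyl group from oxygen to nitrogen. The N4-Si2 bond forms and the O7-Si2 bond breaks. C5-C1 rises to a double bond and C9-O7 rises to a double bond, while N4-C5 drops to a single bond and C1-C9 drops to a single bond.

What would you say from the structures alone? The forecaster pictured a cyclic transition state with silicon bound to both heteroatoms at once. It thought the hydrogen on silicon would make the silicon more willing to expand its coordination. The forecaster expected a barrier above a conformational change and below a bond homolysis. And the balance of the step? The forecaster reasoned that silicon would bind oxygen more strongly than nitrogen. It argued that the new ketone and the nitrogen lone pair delocalised into it would pull the other way. The forecaster concluded that the oxygen-silicon bond should win and that the step should run uphill.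

How high does the saddle point stand? Barriers are counted from the reactant at its lowest located minimum; unless something else is named they are given in electronic energy, in the gas phase, at ωB97M-V/def2-TZVP//B3LYP-D3(BJ)/def2-SVP. The calculation gives a barrier in electronic energy above the reactant at its lowest located minimum at ωB97M-V/def2-TZVP//B3LYP-D3(BJ)/def2-SVP in the gas phase that comes to 3.0 kcal/mol. The blind forecast of 28.0 kcal/mol for the barrier in electronic energy above the reactant at its lowest located minimum at ωB97M-V/def2-TZVP//B3LYP-D3(BJ)/def2-SVP in the gas phase came out 25.0 kcal/mol too high.

Now walk through the kinds of energy. Your next stop is a barrier in electronic energy with zero-point energy above the reactant at its lowest located minimum at ωB97M-V/def2-TZVP//B3LYP-D3(BJ)/def2-SVP in the gas phase that comes to 3.4 kcal/mol. Enthalpy brings you to a barrier in enthalpy above the reactant at its lowest located minimum at ωB97M-V/def2-TZVP//B3LYP-D3(BJ)/def2-SVP in the gas phase that comes to 2.8 kcal/mol. Free energy then stands at a barrier in free energy (harmonic, 1 atm) above the reactant at its lowest located minimum at ωB97M-V/def2-TZVP//B3LYP-D3(BJ)/def2-SVP in the gas phase that comes to 4.1 kcal/mol. The treatment of the low modes gives a barrier in free energy (low modes after Grimme, 1 atm) above the reactant at its lowest located minimum at ωB97M-V/def2-TZVP//B3LYP-D3(BJ)/def2-SVP in the gas phase that comes to 4.1 kcal/mol. What is a standard state? It fixes the reference at which a free energy is quoted, a pressure for a gas or a molarity for a dissolved substance. Switch the standard state and you find a barrier in free energy (harmonic, 1 M) above the reactant at its lowest located minimum at ωB97M-V/def2-TZVP//B3LYP-D3(BJ)/def2-SVP in the gas phase that comes to 4.1 kcal/mol. Both changes at once give a barrier in free energy (low modes after Grimme, 1 M) above the reactant at its lowest located minimum at ωB97M-V/def2-TZVP//B3LYP-D3(BJ)/def2-SVP in the gas phase that comes to 4.1 kcal/mol.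

From where else can you count? The minimum at the reactant end of the path is a starting point of its own, with a barrier in electronic energy above the minimum at the reactant end of the path at ωB97M-V/def2-TZVP//B3LYP-D3(BJ)/def2-SVP in the gas phase that comes to 2.6 kcal/mol.

Where does the step lead? The path ends with a -0.9 kcal/mol reaction energy in electronic energy between the minima at the two ends of the path at ωB97M-V/def2-TZVP//B3LYP-D3(BJ)/def2-SVP in the gas phase. The same two minima show a -1.6 kcal/mol reaction energy in electronic energy between the minima at the two ends of the path at B3LYP-D3(BJ)/def2-SVP in the gas phase. You also have a -0.5 kcal/mol reaction energy in electronic energy between the separate, relaxed molecules of the two sides at ωB97M-V/def2-TZVP//B3LYP-D3(BJ)/def2-SVP in the gas phase. The blind forecast of 7.0 kcal/mol for the reaction energy in electronic energy between the separate, relaxed molecules of the two sides at ωB97M-V/def2-TZVP//B3LYP-D3(BJ)/def2-SVP in the gas phase came out 7.5 kcal/mol too high.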